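The forecaster thought at once of a closed loop of atoms handing electrons round. The starting alcohol is `[CH3:5][C@H:4]1CC=C[C@H:7]1[OH:3]`, a cyclopentene with a hydroxyl group on C7 and a methyl group on the neighbouring ring carbon C4. With labels on the reacting atoms the whole change reads `C1=C[C@@H:7]([OH:3])[C@@H:4]([CH3:5])C1>>C(=C/[CH:7]=[O:3])/C[CH:4]=[CH2:5].[H][H]`. Six atoms make up the loop: H3, O3, C7, C4, C5 and H5. On paper O3-H3 breaks, C5-H5 breaks, and the new bond H5-H3 forms. The ring bond C4-C7 breaks, so the five-membered ring opens into a chain. The products are the open-chain aldehyde `C=CC/C=C\C=O` and dihydrogen, `[H][H]`.

The forecaster reasoned that three single bonds would have to be given up before the new double bonds and the bond between the two hydrogens could pay anything back. It expected a costly step for that reason. The forecaster judged that the bonds given up should be worth more than those gained, so the step should cost energy overall. From that it inferred a transition state lying toward the product side. The methyl hydrogen should then be pulled a good way off C5, and the two hydrogens should already stand close to their final distance.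

Now to what the calculation gives, starting with the geometry. At the start it finds C5-H5 measuring 1.10 Å at the reactant end of the path and O3-H3 measuring 0.97 Å. The saddle point shows lengths of 0.90 Å for H5-H3 and 1.58 Å for C5-H5 and 2.28 Å for C4-C7 and 1.37 Å for O3-H3 at the transition state. For reference, the free dihydrogen at the end has H5-H3 measuring 0.76 Å at the product end of the path. The motion across the top belongs to a single imaginary frequency of 1077i cm-1. Within that motion, C5-H5 makes up 38% of the stretching of the four forming and breaking bonds in the imaginary mode, and O3-H3 makes up 37% of the stretching of the four forming and breaking bonds in the imaginary mode.

How far have the bonds gone? A word on terms: by bond order is meant the Wiberg bond order in the IAO basis, by charge the IAO charge, at B3LYP-D3(BJ)/def2-SVP. By that count the four forming and breaking bonds have made 63% of their change in bond order on average at the transition state. For the two bonds to hydrogen that are given up, at the transition state, C5-H5 and O3-H3 are about equally far along. The calculation also gives a synchronicity of 0.96 at the transition state, and along the path the bonds change in one stage.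

Then the energies. A note on the convention: what follows is electronic energy at M06-2X/def2-TZVP on geometries from B3LYP-D3(BJ)/def2-SVP in the gas phase wherever nothing else is named, with each barrier counted from the minimum at the reactant end of the path. The climb comes out as an 85.3 kcal/mol barrier in electronic energy above the minimum at the reactant end of the path at M06-2X/def2-TZVP//B3LYP-D3(BJ)/def2-SVP in the gas phase. Across the whole step the calculation gives a reaction energy of 45.7 kcal/mol in electronic energy between the minima at the two ends of the path at M06-2X/def2-TZVP//B3LYP-D3(BJ)/def2-SVP in the gas phase.

That leaves the guesses, one at a time. On the height of the climb, the blind forecast of 72.0 kcal/mol for the barrier in electronic energy above the minimum at the reactant end of the path at M06-2X/def2-TZVP//B3LYP-D3(BJ)/def2-SVP in the gas phase came out 13.3 kcal/mol too low. On where the saddle point lies along the way, the blind forecast that the transition state would be late holds: the transition state is late. On the distance between the two hydrogens, the blind forecast of 0.92 Å for H5-H3 at the transition state came out 0.02 Å too long, which counts as a hit. On the methyl hydrogen and its carbon, the forecast of 1.50 Å for C5-H5 came out 0.08 Å too short, which counts as a hit.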